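Bonds to track in `CCOC(=O)C[C@@:7]1([Cl:1])[N:4]=[N:2]1>>CCOC(=O)C[C:7][Cl:1].[N:4]#[N:2]`: C7-N4 and C7-N2, each drawn single on the left and gone on the right. As drawn, from left to right, this step is a loss of dinitrogen from a diazirine to a carbene. No new bond joins two atoms that were apart on the left side.

Left side first. `CCOC(=O)C[C:7]1([Cl:1])[N:4]=[N:2]1` is one molecule with a three-membered ring made of one carbon and two nitrogens. In the labels, C7 is the ring carbon, and N4 and N2 are the ring nitrogens, joined to each other by a double bond. Neither nitrogen carries a hydrogen or any other group: C7 and the partner nitrogen are the only atoms bonded to each. C7 carries no hydrogen either. Its two bonds outside the ring go to Cl1 and to a methylene, and that methylene links it to the ethyl ester group.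

Right side: two molecules. `CCOC(=O)C[C:7][Cl:1]` is the carbene, where C7 has two bonds in place of four and no bond to nitrogen. `[N:4]#[N:2]` is dinitrogen, holding N4 and N2 as a separate molecule, and N4-N2 rises to a triple bond. Neither product contains a ring. No atom in any of the three species bears a formal charge as drawn.

The geometries, the harmonic frequencies and the energies all come from one level, B3LYP-D3(BJ)/def2-SVP in the gas phase; the two reaction energies told here are taken between the separate, relaxed molecules of the two sides, as the product side's energy less the reactant side's; throughout this class one molecule becomes two; each species counts as an ideal gas at 1 atm, 298.15 K. This step's reaction energy: 15.1 kcal/mol in electronic energy, 0.5 kcal/mol in free energy; the correction is -14.6 kcal/mol. The entropy term alone comes to -11.7 kcal/mol: two molecules move and turn freely where one did, and what was vibration is now free motion; the remaining -2.9 kcal/mol of the correction comes from zero-point energy and thermal enthalpy. Class aside, over 8,144 computed steps in which one molecule becomes two, none larger than 24 non-hydrogen atoms, the corrections have their median at -15.1 kcal/mol; -17.1 kcal/mol to -13.3 kcal/mol holds four in five; where no class is known, take 15.1 kcal/mol off the electronic reaction energy and keep a margin of 2.0 kcal/mol. That margin comes from the steps counted, most of which lose a small molecule, and does not hold for every class: many steps that split a molecule take off about 18 kcal/mol. Narrowed to this class (107 counted steps) the median correction is -14.3 kcal/mol and four in five fall between -14.8 kcal/mol and -12.9 kcal/mol; this step's own correction lies inside that range. Knowing the class sharpens the estimate: take 14.3 kcal/mol off the electronic reaction energy of a further step to reach the one in free energy, margin 1.4 kcal/mol, as far as that range reaches from the median; neither margin says how accurate a reaction energy is at this level: each measures the spread of the correction. For this step the count of molecules alone leads to 0.0 kcal/mol, the calculation to 0.5 kcal/mol: a gap of 0.5 kcal/mol, inside the count's margin of 2.0 kcal/mol. The class's rule yields 15.1 kcal/mol less 14.3 kcal/mol, that is 0.8 kcal/mol, and leaves 0.3 kcal/mol to the computed 0.5 kcal/mol: inside the class's margin of 1.4 kcal/mol; on this step the class's rule is the closer of the two. With the geometries unchanged, a better level, ωB97M-V/def2-TZVP, gives this step an electronic reaction energy of +8.7 kcal/mol. In free energy that makes -5.9 kcal/mol, which is downhill, not uphill.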